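Hydrogen is the sole substituent on the end atoms of the first partner in `[CH:7]#[N+:9][NH-:3].Fc1cccc(C[C:4]#[CH:8])c1>>Fc1cccc(C[c:4]2[cH:7][n:9][nH:3][cH:8]2)c1`. In that partner, C7 carries one hydrogen and is triply bonded to N9, which bears the formal positive charge. N3, at the other end of the chain, bears one hydrogen and the formal negative charge. In the second partner, the triple bond joins C4 and C8. C8 carries one hydrogen, and C4 carries a methylene group, which is attached to a benzene ring with a fluorine in the meta position.

As drawn, from left to right, this step is a 1,3-dipolar cycloaddition of a nitrile imine to an alkyne.

Two bonds form in it, C7-C4 and N3-C8. The ring drawn in the product holds five atoms, C4, C7, N9, N3 and C8, with the two nitrogens adjacent. N3 keeps its hydrogen, C4 keeps its methylene group, and C7 and C8 each retain one hydrogen.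

What barrier should such a closure have? The forecaster judged the benzyl substituent a weak electronic influence. It reasoned that bringing C7 toward the substituted carbon C4 should cost a little at the saddle point. The forecaster reasoned that the unsubstituted dipole should be very energetic. It thought that a narrow frontier gap toward a simple alkyne should keep the barrier low. The forecaster expected a strongly negative reaction energy, because two energetic pi bonds should give way to two sigma bonds and an aromatic ring. It thought that the unstable dipole should release a great deal of energy on conversion.

Unless the sentence names something else, read every energy as electronic energy at ωB97M-V/def2-TZVP on geometries from B3LYP-D3(BJ)/def2-SVP in the gas phase and every barrier as measured from the complex of the two partners. For the saddle point that closes the ring, the calculation finds a barrier of 13.5 kcal/mol at ωB97M-V/def2-TZVP//B3LYP-D3(BJ)/def2-SVP in the gas phase, in electronic energy, above the complex of the two partners. The blind forecast of 12.0 kcal/mol for the barrier in electronic energy above the complex of the two partners at ωB97M-V/def2-TZVP//B3LYP-D3(BJ)/def2-SVP in the gas phase was 1.5 kcal/mol too low, which counts as a hit.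

As to the level of theory, keeping the structures of the saddle point and of the minima on both sides as B3LYP-D3(BJ)/def2-SVP gave them, the barrier in electronic energy above the complex of the two partners in the gas phase is 11.8 kcal/mol at B3LYP-D3(BJ)/def2-SVP, 12.3 kcal/mol at B3LYP/6-31G(d), 12.6 kcal/mol at M06-2X/6-31G(d), 10.8 kcal/mol at PBE0-D3(BJ)/def2-SVP and 13.5 kcal/mol at ωB97M-V/def2-TZVP. Two of those values can be set directly against the geometry's own number. For the first of them, going from B3LYP-D3(BJ)/def2-SVP to B3LYP/6-31G(d)//B3LYP-D3(BJ)/def2-SVP, in electronic energy in the gas phase, moves the barrier, counted from the complex of the two partners, by 0.5 kcal/mol: the two values count as about the same. For the second, going from B3LYP-D3(BJ)/def2-SVP to M06-2X/6-31G(d)//B3LYP-D3(BJ)/def2-SVP, in electronic energy in the gas phase, moves the barrier, counted from the complex of the two partners, by 0.8 kcal/mol: the two values count as about the same.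

What remains is where the step leads, the ring itself. The step has a reaction energy of -103.2 kcal/mol at B3LYP-D3(BJ)/def2-SVP in the gas phase, in electronic energy, between the minima at the two ends of the path. The path ends with a reaction energy of -105.3 kcal/mol at ωB97M-V/def2-TZVP//B3LYP-D3(BJ)/def2-SVP in the gas phase, in electronic energy, between the minima at the two ends of the path. The blind forecast of -80.0 kcal/mol for the reaction energy in electronic energy between the minima at the two ends of the path at ωB97M-V/def2-TZVP//B3LYP-D3(BJ)/def2-SVP in the gas phase was 25.3 kcal/mol too high.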